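The bonds to look at in `CC[C:1]1=[CH:4][CH:8]=[CH:3][C@@H:5]1[Si:9](C)(C)C>>CC[C@@:1]1([Si:9](C)(C)C)[CH:4]=[CH:8][CH:3]=[CH:5]1` are the two at the silicon. Si9-C1 forms. Si9-C5 breaks. On the left stands `CCC1=CC=C[C@@H]1[Si](C)(C)C`, on the right `CCC1([Si](C)(C)C)C=CC=C1`. The step drawn here, read from left to right, is a [1,5]-sigmatropic shift of a silyl group around a cyclopentadiene ring.

Start with the left-hand molecule. It is a ring of five carbons, with two carbon-carbon double bonds and one ring carbon that carries four single bonds. Going round from C1, the ring atoms run C4, C8, C3 and C5, and C5 closes the ring onto C1. The double bonds stand at C1-C4 and C8-C3. C1 bears an ethyl group and no hydrogen. C4, C8 and C3 each bear one hydrogen. C5 bears one hydrogen and the trimethylsilyl group, whose silicon is Si9, with its three methyl groups. C5 carries four different groups, and the drawing gives it a defined configuration.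

C1 and C5 are neighbours in the ring. The silicon goes from C5 to the ring atom next door, and that atom is the one carrying the ethyl group. The starting point of the move is a carbon with a hydrogen on it; the end point is a carbon with an ethyl group on it and no hydrogen.

Now the right-hand molecule. C1 carries four single bonds: to the ethyl group, to Si9, to C4 and to C5. C5 still has its hydrogen, and it is now a ring carbon with a double bond. The three methyl groups stay on Si9, and the ethyl group stays on C1.

The ring bonds have to change as well. C5-C3 rises to a double bond. C4-C8 rises to a double bond. C1-C4 drops to a single bond. C8-C3 drops to a single bond. The ring still has two double bonds, now at C4-C8 and C5-C3. One bond forms, one bond breaks, and the two ends of the step hold the same atoms: one molecule rearranges into its isomer, with no partner coming in and nothing leaving.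

Counted from the minimum at the reactant end of the path, the energies are electronic, at B3LYP-D3(BJ)/def2-SVP in the gas phase; how far a bond has come is measured by the share made of its change in Wiberg bond order from end to end of the path. The step has a barrier of 16.5 kcal/mol and a reaction energy of +3.4 kcal/mol. The saddle point in numbers: Si9-C1 2.25 Å (bond order 0.35) and Si9-C5 2.18 Å (bond order 0.41). At the saddle point the two forming and breaking bonds have come 47% of their way on the mean; its class, 218 steps computed alike, has a median of 51%, with eight of ten from 49% to 54%: this step lies under the lower end of that span. Of these steps the half with a reaction energy of +1.8 kcal/mol or under has its saddle points at a median of 50%, the other half at 52%: in this class the bonds have come less far at the saddle points of the steps with the lower reaction energies; this step is of the half with the higher reaction energies. Beside two other classes computed alike, from the most downhill on, each with its median reaction energy and the median of how far the bonds have come at its saddle points: a 1,3-dipolar cycloaddition of a nitrile imine to an imine, 39 steps: -52.4 kcal/mol, 21%; a 1,4-shift of a hydrogen from the syn alkyl group of a carbonyl oxide to its end oxygen, 39 steps: -17.0 kcal/mol, 43%; this step's class, 218 steps: +1.8 kcal/mol, 51%. A next step of this step's class has 3 points to allow for around the class's median: eight of ten or more of its steps keep within that; less far the lower that next step's reaction energy.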